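Question: for the fragmentation `[H]/N=[C:4](\[CH2:7][CH:1]=O)[CH2:6]N>>N[CH2:6][CH:1]=O.N=[C:4]=[CH2:7]`, what does a forecast made from the structures alone say about the barrier, the breaking bonds and the position of the transition state, and what does the calculation give?

On seeing the structures, the forecaster pictured the migrating carbon C6 as having to bridge C4 and C1 at the transition state. The forecaster judged this arrangement to be awkward for the orbitals involved, and it thought that nothing in the molecule would ease it. The amino group on C6 and the imine nitrogen on C4 were expected to give some help, but the forecaster thought that neither would make the rearrangement easy. The forecaster reasoned that a tightly constrained step with this much reorganisation of bonds should have a high barrier. The forecaster argued that splitting a stable closed-shell imine into two fragments should cost energy, and it concluded that the transition state should therefore be late. Both breaking bonds were expected to be stretched already. The forecaster thought that C6-C4 should be stretched beyond C7-C1, since the migrating carbon would have to shift some distance to reach C1.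

The structures themselves say this much. The reactant `[H]/N=[C:4](/[CH2:6]N)[CH2:7][CH:1]=O` carries, on the imine carbon C4, the aminomethyl carbon C6 and the methylene carbon C7, and C7 is bonded to the aldehyde carbon C1. The products are `N[CH2:6][CH:1]=O` and `[CH2:7]=[C:4]=N`. Between the two pictures C6-C1 forms, C6-C4 breaks and C7-C1 breaks. The reacting atoms C1, C6, C4 and C7 make up a ring of four atoms at the saddle point.

For the geometry of that ring the calculation gives 1.98 Å for C6-C1 and 2.38 Å for C6-C4 and 1.60 Å for C7-C1 at the transition state. Among the two breaking bonds, C7-C1 at the transition state, 1.60 Å, is shorter than C6-C4, 2.38 Å. To judge how much each bond has changed one needs bond orders: the bond orders are of Wiberg's kind, in the IAO basis and the charges are IAO charges, at B3LYP-D3(BJ)/def2-SVP on the data set's geometries. The calculation gives a C6-C1 bond order of 0.52 at the transition state, a C6-C4 bond order of 0.21 and a C7-C1 bond order of 0.81. For the fourth bond of the ring the calculation gives a C7-C4 bond order of 1.14. On how much of its change each bond has made: C6-C1 has made 53% of its change in bond order, C6-C4 has made 78% of its change in bond order, and C7-C1 has made 18% of its change in bond order. As an average, the three forming and breaking bonds have made 50% of their change in bond order on average. The calculation also gives a synchronicity of 0.68 at the transition state. The charges in the ring come out as -0.26 e on C6 at the transition state, 0.32 e on C4 and -0.34 e on C7, and the aldehyde carbon carries 0.20 e on C1.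

Now the energies, with their convention stated once: energies are given in electronic energy at B3LYP-D3/TZVP in the gas phase, unless something else is named, and a barrier is counted from the reactant as the data set optimised it on its own. The energies are the RGD1 data set's own, at B3LYP-D3/TZVP; the set assigned the saddle point to this reaction with a trained classifier and reports no path followed from it at a DFT level; bond orders and charges are ours, at B3LYP-D3(BJ)/def2-SVP on the data set's geometries. For the forward step the calculation gives a barrier of 87.3 kcal/mol in electronic energy at B3LYP-D3/TZVP in the gas phase (above the reactant as the data set optimised it on its own). The balance between the two sides is a reaction energy of 27.8 kcal/mol in electronic energy at B3LYP-D3/TZVP in the gas phase (between the molecules of the two sides, each as the data set optimised it on its own). For the back reaction the calculation gives a 59.5 kcal/mol reverse barrier in electronic energy at B3LYP-D3/TZVP in the gas phase (above the separate products, each as the data set optimised it on its own).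

The verdicts come guess by guess. On the height of the barrier: the blind forecast of 66.0 kcal/mol for the barrier in electronic energy at B3LYP-D3/TZVP in the gas phase (above the reactant as the data set optimised it on its own) came out 21.3 kcal/mol too low. On the position of the saddle point: the blind forecast that the transition state would be late does not hold: this is a central transition state. On the bond from the migrating carbon to the imine carbon: the blind forecast of 2.20 Å for C6-C4 at the transition state came out 0.18 Å too short. On the bond from the methylene carbon to the aldehyde carbon: the forecast of 2.05 Å for C7-C1 came out 0.45 Å too long.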